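Student: If a paper quotes a barrier for this fragmentation, how much does that number depend on the level that was used?

Tutor: Let us begin with the bonds. In `[H]/N=[CH:2]\[N:5](N)[C:6](=C)[NH:9]C` the carbon C2 is attached to N5, and C6 carries both N5 and N9. To reach `[H]/N=[CH:2]\[NH:9]C` and `C=[C:6]=[N:5]N`, N9-C2 forms, N5-C2 breaks and N9-C6 breaks, while N5-C6 rises to a double bond. The methylamino nitrogen N9 takes over the place of N5 on C2, and the piece that leaves keeps N5 and C6, with C6 now doubly bonded on both sides. At the saddle point the reacting atoms C2, N5, C6 and N9 form a ring of four atoms.

The saddle point and the minima on both sides of it were optimised at B3LYP-D3(BJ)/def2-SVP in the gas phase; every other level is a single point on those structures. That leaves open questions. What does the dispersion term contribute to the barrier? What does a change of level on the same structures do to it? And how high is the barrier at each level?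

One convention before any energy: unless something else is named, an energy here is an electronic energy at B3LYP-D3(BJ)/def2-SVP in the gas phase, and a barrier is counted from the minimum at the reactant end of the path.

Take the shifts to begin with, starting with the dispersion term, which can be switched off while everything else stays. The calculation finds that at B3LYP-D3(BJ)/def2-SVP, in electronic energy, the D3(BJ) dispersion term lowers the barrier, counted from the minimum at the reactant end of the path, by 1.4 kcal/mol.

Next comes the other level. Here, in electronic energy in the gas phase, the change from B3LYP-D3(BJ)/def2-SVP to ωB97M-V/def2-TZVP//B3LYP-D3(BJ)/def2-SVP lowers the barrier, counted from the minimum at the reactant end of the path, by 2.3 kcal/mol.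

Now the barriers themselves, side by side for this one saddle point: keeping the structures of the saddle point and of the minima on both sides as B3LYP-D3(BJ)/def2-SVP gave them, the barrier in electronic energy above the minimum at the reactant end of the path in the gas phase is 69.7 kcal/mol at B3LYP-D3(BJ)/def2-SVP, 71.1 kcal/mol at B3LYP/def2-SVP and 67.4 kcal/mol at ωB97M-V/def2-TZVP.

You also asked nothing yet about the products, so let me add the other end of the path. At the level of the geometry, the fragmentation has a reaction energy in electronic energy between the minima at the two ends of the path at B3LYP-D3(BJ)/def2-SVP in the gas phase that comes to 22.2 kcal/mol. With the dispersion term left out, the same structures give a reaction energy in electronic energy between the minima at the two ends of the path at B3LYP/def2-SVP//B3LYP-D3(BJ)/def2-SVP in the gas phase that comes to 20.4 kcal/mol. For the remaining level, the computed value is a reaction energy in electronic energy between the minima at the two ends of the path at ωB97M-V/def2-TZVP//B3LYP-D3(BJ)/def2-SVP in the gas phase that comes to 23.1 kcal/mol.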